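Look at the drawing with me: `N#Cc1ccc([N:4]=[N+:2]=[N-:1])cc1.C[C:9]#[CH:5]>>C[c:9]1[n:1][n:2][n:4](-c2ccc(C#N)cc2)[cH:5]1`. The forecaster pictured one five-membered ring closing in a single step. The step drawn here, read from left to right, is a 1,3-dipolar cycloaddition of an azide to an alkyne. Partner A is `N#Cc1ccc([N:4]=[N+:2]=[N-:1])cc1`, which bears N1, N2 and N4, and partner B is `[CH:5]#[C:9]C`, which bears C5 and C9.

Now read the atoms off for yourself. N4 carries the aryl ring with its cyano group, and N1 is the open end of the chain of three nitrogens. C5 carries the hydrogen, and C9 carries the methyl group. Two bonds form, N4-C5 and N1-C9.

What would you make of the cyano group? The forecaster reasoned that it would pull electron density from the azide and leave the alkyne as the donor. The biggest acceptor lobe was mistakenly expected on N4 (in an azide it lies on the terminal nitrogen, here N1), and the biggest donor lobe was expected on C5. The forecaster concluded that N4-C5 would be further advanced at the transition state. N1-C9 was expected to trail, partly because the methyl group on C9 would stand in the way.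

How high should the barrier be? The forecaster argued that an electronic cost would come first. It reasoned that bringing two molecules together would then add a penalty for lost translational and rotational freedom. It judged that the cyano group would help a little, and that the methyl group would bring small relief as a weak donor.

And the look of the transition state? The forecaster reasoned that strong new bonds from such simple partners would put it in a central position, midway between reactants and product.

Turn now to the calculation, which locates a transition state with a single imaginary frequency of 382i cm-1. How long are the two contacts there? You find an N4-C5 distance of 2.24 Å at the transition state. On this contact, the forecast of 2.15 Å for N4-C5 was 0.09 Å too short, which counts as a hit. Its partner comes to an N1-C9 distance of 2.12 Å. The forecast of 2.30 Å for N1-C9 was 0.18 Å too long. Watch the motion over the top as well: N1-C9 makes up 72% of the stretching of the two forming bonds in the imaginary mode.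

Now for the bonding itself, and first the terms: the bond orders are of Wiberg's kind, in the IAO basis and the charges are IAO charges, at B3LYP-D3(BJ)/def2-SVP. The forming bonds show a bond order of 0.26 for N4-C5 at the transition state and a bond order of 0.32 for N1-C9. On the old multiple bonds you find a bond order of 2.11 for N2-N1 and a bond order of 2.52 for C5-C9. How far along is that? N4-C5 has made 21% of its change in bond order, and N1-C9 has made 24% of its change in bond order. The guess that N4-C5 would be further advanced does not hold: N1-C9 is the shorter contact and is slightly ahead in bond order. On average the two forming bonds stand at 23% of their change in bond order. The blind forecast that the transition state would be central does not hold: this is an early transition state. Along the path the bonds change in one stage.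

Has charge moved by this point? Partner B has given up 0.08 e of charge at the transition state, and partner A has taken up 0.08 e of charge at the transition state.

What remains is the cost, and here you need the terms again: unless something else is named, barriers are counted from the separated molecules and given in free energy (low modes after Grimme, 1 M), in the gas phase, at ωB97M-V/def2-TZVP//B3LYP-D3(BJ)/def2-SVP. Among the frontier orbitals, the gap from the HOMO of partner A to the LUMO of partner B at B3LYP-D3(BJ)/def2-SVP, 8.2 eV, is larger than the gap from the HOMO of partner B to the LUMO of partner A at B3LYP-D3(BJ)/def2-SVP, 5.2 eV. Bending the first molecule takes 19.8 kcal/mol of electronic energy to distort partner A into its transition-state shape at B3LYP-D3(BJ)/def2-SVP in the gas phase. The second one asks for 8.0 kcal/mol of electronic energy to distort partner B into its transition-state shape at B3LYP-D3(BJ)/def2-SVP in the gas phase. Against these stands an electronic interaction energy of -13.2 kcal/mol between the two distorted partners at the transition state at B3LYP-D3(BJ)/def2-SVP in the gas phase. The step as a whole ends with a reaction energy that comes to -54.9 kcal/mol in free energy (low modes after Grimme, 1 M) between the separate, relaxed molecules of the two sides at ωB97M-V/def2-TZVP//B3LYP-D3(BJ)/def2-SVP in the gas phase.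

So what about the climb? The electronic picture has a 14.5 kcal/mol barrier in electronic energy above the separated molecules at B3LYP-D3(BJ)/def2-SVP in the gas phase. The figure you came for is a 30.8 kcal/mol barrier in free energy (low modes after Grimme, 1 M) above the separated molecules at ωB97M-V/def2-TZVP//B3LYP-D3(BJ)/def2-SVP in the gas phase. The blind forecast of 35.0 kcal/mol for the barrier in free energy (low modes after Grimme, 1 M) above the separated molecules at ωB97M-V/def2-TZVP//B3LYP-D3(BJ)/def2-SVP in the gas phase was 4.2 kcal/mol too high.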